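`C[c:1]1[n:2][cH:3][cH:4][n:8][n:9]1.COC(OC)[CH:5]=[CH2:10]`

A methyl group sits on C1 of the ring `C[c:1]1[n:2][cH:3][cH:4][n:8][n:9]1`, and C1 stands between the ring nitrogens N2 and N9. C4 of the same ring carries a hydrogen; its ring neighbours are N8 and C3, which also carries a hydrogen. In the alkene `COC(OC)[CH:5]=[CH2:10]`, C5 carries a hydrogen and a dimethoxymethyl group, whose central carbon holds two methoxy groups, and C10 is a methylene end. The step as drawn is `C[c:1]1[n:2][cH:3][cH:4][n:8][n:9]1.COC(OC)[CH:5]=[CH2:10]>>COC(OC)[C@@H:5]1[C@:1]2(C)[N:2]=[CH:3][C@@H:4]([N:8]=[N:9]2)[CH2:10]1`.

The step drawn here, read from left to right, is a Diels-Alder reaction of an azine with an alkene.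

What is the ring? Six atoms make it up: C1, N2, C3, C4, N8 and N9. Three of them are nitrogens: N8 and N9 are bonded to each other, and N2 stands on its own between C1 and C3. It is a triazine with one substituent, the methyl group. C1 and C4 stand opposite each other, with two atoms between them on either way round the ring: N2 and C3 on one, N9 and N8 on the other.

Which bonds form, and between which atoms? Two bonds form, C1-C5 and C4-C10, and no bond breaks as drawn. The alkene carbon with the dimethoxymethyl group joins the ring carbon with the methyl group. The methylene end joins the ring carbon that carries a hydrogen.

What becomes of the bonds around those atoms? In the alkene, C5-C10 drops to a single bond. In the ring, N2-C3 rises to a double bond and N9-N8 rises to a double bond, while C1-N2, C1-N9, C3-C4 and N8-C4 each drop to a single bond.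

What does the product look like? The structure `COC(OC)[C@H:5]1[CH2:10][C@H:4]2[CH:3]=[N:2][C@:1]1(C)[N:9]=[N:8]2` is bicyclic. C1 and C4 are its bridgeheads, and three bridges of two atoms each join them: N2 with C3, N9 with N8, and C5 with C10. C1 now bears its methyl group, N2, N9 and C5; C4 bears its hydrogen, C3, N8 and C10. The dimethoxymethyl group stays on C5, next to the bridgehead C1 with its methyl group.

Counted from the complex of the two partners, the energies are electronic, at B3LYP-D3(BJ)/def2-SVP in the gas phase; how far a bond has come is measured by the share made of its change in Wiberg bond order from end to end of the path. 22.6 kcal/mol is the barrier, -9.4 kcal/mol the reaction energy. At the saddle point C1-C5 measures 2.22 Å (bond order 0.36) and C4-C10 measures 2.06 Å (bond order 0.44).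

42%: so far, on the mean, the two forming bonds have come at the saddle point; over 422 steps of the class, computed alike, the median is 42%, and the middle eight tenths run from 39% to 45%: this step lies inside that span. Up to a reaction energy of -5.7 kcal/mol, their median, these steps make up the more downhill half, with saddle points at a median of 41%; the other half at 44%: in this class the bonds have come less far at the saddle points of the more downhill steps; this step is of the more downhill half. Three classes, computed alike and ordered by their median reaction energies, each with that median and, behind it, the median of how far the bonds have come at its saddle points: 789 steps of the kind a 1,3-dipolar cycloaddition of a nitrile sulfide to an alkene: -35.1 kcal/mol, 27%; 227 steps of the kind a 1,3-dipolar cycloaddition of an azimine to an alkene: -29.2 kcal/mol, 38%; this step's own class, 422 steps: -5.7 kcal/mol, 42%. Within 3 points of the median of this step's class: there lie eight of ten or more of its steps, and so much a next step of the class has to allow for; less far the more downhill that next step is. For steps of this kind the more reliable ωB97M-V/def2-TZVP puts the reaction energy about 6 kcal/mol lower than B3LYP-D3(BJ)/def2-SVP does, which would make it about -15 kcal/mol for this step. At ωB97M-V/def2-TZVP the median reaction energy for this step's class would be about -12 kcal/mol in place of -5.7 kcal/mol. At ωB97M-V/def2-TZVP the median reaction energy for the 1,3-dipolar cycloaddition of a nitrile sulfide to an alkene would be about -45 kcal/mol in place of -35.1 kcal/mol.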